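The bonds to be made in `CC=[C:2]=[O:4].CO[CH:3]=[C:1]=O>>C/C=[C:2]1\[O:4][C:1](=O)[C@H:3]1OC` are C3-C2 and C1-O4. C3-C1 drops to a single bond, and C2-O4 drops to a single bond. Two bonds form and no atom leaves: every atom of the two partners stands in the product. The partner `CC=[C:2]=[O:4]` is a ketene with a methyl group on its terminal carbon; its central carbon is C2 and its oxygen is O4. The partner `CO[CH:3]=[C:1]=O` is a ketene too; its central carbon is C1, and its terminal carbon, C3, carries a methoxy group and one hydrogen. The new connections cross between the two: C3, the methoxy-bearing end of one ketene, bonds to the central carbon C2 of the other, and O4 of that other ketene bonds to the central carbon C1.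

The atoms can now be followed into `C/C=[C:2]1\[O:4][C:1](=O)[C@H:3]1OC`. C2, O4, C1 and C3 make up a four-membered ring, a lactone closed by C3-C2 and C1-O4. O4 is the ring oxygen, joined to C2 and C1, and C1 keeps its own oxygen as an exocyclic carbonyl group. C2 keeps its double bond to the carbon bearing the methyl group, and that double bond is exocyclic in the product. In the ketene with the methyl group, the carbon-oxygen double bond is consumed and the carbon-carbon double bond stays; in the ketene with the methoxy group, the carbon-carbon double bond is consumed and the carbon-oxygen double bond stays. C1 and C2 each go from two double bonds in the partners to one double bond and two single bonds in the product. C3 ends with four single bonds: to C2, to C1, to the methoxy oxygen and to hydrogen. Neither partner holds a stereocentre, whereas the product is drawn with a defined configuration at C3 and a defined geometry at the exocyclic carbon-carbon double bond.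

No structure was relaxed in a solvent: each number there rests on single points at the gas-phase geometries and is set against the gas phase; energies are electronic, at B3LYP-D3(BJ)/def2-SVP, the barrier counted from the complex of the two partners; 0.5 kcal/mol or less counts as about the same. The calculation gives this step a barrier of 16.4 kcal/mol in the gas phase. The conductor-like model lowers the barrier by 1.7 kcal/mol in acetonitrile and lowers it by 0.9 kcal/mol in toluene. SMD lowers the barrier by 2.0 kcal/mol in acetonitrile and lowers it by 1.0 kcal/mol in toluene. The conductor-like model and SMD lie within 0.5 kcal/mol of each other in the barrier, for each solvent. Charges are IAO charges. The labelled atoms are, as drawn, C2 and O4 of the ketene with the methyl group and C1 and C3 of the ketene with the methoxy group: C3-C2 forms, C1-O4 forms, C3-C1 drops to a single bond and C2-O4 drops to a single bond. At the transition state the labelled atoms bear about as much charge, signs aside, as at the reactant end of the path: within 0.10 e. In every 100 of the 8,461 steps computed alike whose labelled atoms bear about as much charge, signs aside, at the transition state, within 0.10 e, acetonitrile in the conductor-like model lowers the barrier in 54, raises it in 13 and leaves it about the same in 33: this step belongs to the 54 with the lower barrier; in SMD acetonitrile lowers this step's barrier.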